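`C[N+:6](C)([O-:3])[CH2:4]/[CH:9]=[CH:8]/C1CCC1>>C[N:6](C)[O:3][C@@H:8](C1CCC1)[CH:9]=[CH2:4]`

`C[N+:6](C)([O-:3])[CH2:4]/[CH:9]=[CH:8]/c1cccc(F)c1>>C[N:6](C)[O:3][C@@H:8](c1cccc(F)c1)[CH:9]=[CH2:4]`

As drawn, from left to right, either reaction is a [2,3]-Meisenheimer rearrangement of an allylic amine oxide.

The two structures differ in one group, the one on C8: a cyclobutyl group in the cyclobutyl member and a 3-fluorophenyl group in the 3-fluorophenyl member. The first of these is a saturated four-membered carbon ring; the second is a benzene ring with its fluorine meta to the point of attachment. All else in the two reactants is alike. N6 carries a formal positive charge, two methyl groups, the oxide oxygen O3 with a formal negative charge, and the methylene carbon C4; C4 is joined to C9, and C9 is doubly bonded to C8. In both reactions the new bond C8-O3 forms and C4-N6 breaks; C8-C9 drops to a single bond, and C9-C4 rises to a double bond. C8 gains a bond in this change, so the varied group stands directly on a reacting atom. Each product is neutral: N6 keeps its two methyl groups and stays bonded to O3, and O3 is bonded to C8, which bears one hydrogen, the varied group and a terminal vinyl group made up of C9 and C4. C8 is a stereocentre in each product, drawn with one configuration.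

Both members' barriers are counted from the reactant at its lowest located minimum; at 1.0 kcal/mol or less a gap counts as too close to call; every barrier below is computed at B3LYP-D3(BJ)/def2-SVP in the gas phase; no structure is optimised anew for the other kind of energy: geometries and harmonic frequencies are those of B3LYP-D3(BJ)/def2-SVP; the free energies are for 298.15 K, each molecule taken as an ideal gas at 1 atm.

The barriers in electronic energy are 9.7 kcal/mol for the cyclobutyl member and 9.2 kcal/mol for the 3-fluorophenyl member; the gap, 0.5 kcal/mol, is too close to call.

In free energy, the cyclobutyl member has a barrier of 9.0 kcal/mol and the 3-fluorophenyl member one of 7.3 kcal/mol; the 3-fluorophenyl member's is the lower by 1.7 kcal/mol.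

The cyclobutyl member's barrier moves by -0.7 kcal/mol from electronic energy to free energy, the 3-fluorophenyl member's by -1.9 kcal/mol; taken as the 3-fluorophenyl member's barrier less the cyclobutyl member's, the gap is -0.5 kcal/mol in electronic energy and -1.7 kcal/mol in free energy, a move of 1.2 kcal/mol.

Among 68 counted pairs that 48 reactions of the class form, the median size of a barrier's move is 1.1 kcal/mol, that of a gap's move 0.6 kcal/mol; 1.1 kcal/mol or less is the move of eight gaps in ten; 37 of the pairs have a gap that is called in electronic energy: in free energy the order is kept in 30 of these, turned round in none and too close to call in 7; the count takes in this pair too.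

Turning to a further pair of the class, carry the gap over from electronic energy to free energy unchanged and allow 1.1 kcal/mol, which covers eight cases of ten; a barrier by itself moves by 1.1 kcal/mol in the median, more than a gap (0.6 kcal/mol) but less than twice as far; the 1.1 kcal/mol comes from the spread of the gaps' moves and says nothing of the error of the harmonic treatment.

For this pair the gap's move is 1.2 kcal/mol: beyond the 1.1 kcal/mol that covers eight cases of ten; and an order that cannot be called in electronic energy is called in free energy: the lower barrier is the 3-fluorophenyl member's.

How often such an estimate holds was counted on some computed cases of the class; for further cases it may hold less often.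

Outside that comparison, on the same geometries, the more reliable ωB97M-V/def2-TZVP gives electronic barriers of 21.0 kcal/mol for the cyclobutyl member and 20.4 kcal/mol for the 3-fluorophenyl member.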